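Can you walk me through `O=[S@:9]1[CH2:6][CH:7]=[CH:3][C@@H:1](c2ccc(Br)cc2)[O:4]1>>O=[S:9]=[O:4].Brc1ccc(/[CH:1]=[CH:3]/[CH:7]=[CH2:6])cc1`: how high is its barrier, and how far does that number differ from one level of theory to another?

Let's begin with the bonds. C6-S9 and C1-O4 have to break, and no bond between a new pair of atoms has to form. Now look at the reactant: C1, C3, C7, C6, S9 and O4 make up a six-membered ring, with the bromophenyl group on C1 and a second oxygen on S9. Reading across the arrow, C6-C7 rises to a double bond. C3-C1 rises to a double bond as well, and C7-C3 drops to a single bond. O4-S9 rises to a double bond, and S9 departs with both its oxygens as sulfur dioxide. The chain C1, C3, C7, C6 stays behind as the diene, with the bromophenyl group on its C1 end. The step drawn here, read from left to right, is a retro-hetero-Diels-Alder loss of sulfur dioxide from a sultine to a diene.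

The saddle point and the minima on both sides were optimised at B3LYP-D3(BJ)/def2-SVP in the gas phase. At the saddle point the reacting atoms form a ring of six atoms, and its shape is endo. Every other level here is a single point on those same geometries: the atoms stay where they are, and only the energy is evaluated anew.

Two questions are open. How high does the saddle point stand above the reactant? And on which side of zero does the reaction energy lie at each level?

Energies are given in electronic energy at B3LYP-D3(BJ)/def2-SVP in the gas phase, unless something else is named, and a barrier is counted from the reactant at its lowest located minimum. At the level of the geometries, the calculation puts the step at a barrier of 16.4 kcal/mol in electronic energy above the reactant at its lowest located minimum at B3LYP-D3(BJ)/def2-SVP in the gas phase. Beside that barrier stands a reaction energy in electronic energy between the separate, relaxed molecules of the two sides at B3LYP-D3(BJ)/def2-SVP in the gas phase that comes to 10.2 kcal/mol.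

Now hold the geometries and exchange only the basis set. One single point gives a barrier of 14.7 kcal/mol in electronic energy above the reactant at its lowest located minimum at B3LYP-D3(BJ)/6-31G(d)//B3LYP-D3(BJ)/def2-SVP in the gas phase. Its companion is a reaction energy in electronic energy between the separate, relaxed molecules of the two sides at B3LYP-D3(BJ)/6-31G(d)//B3LYP-D3(BJ)/def2-SVP in the gas phase that comes to 8.7 kcal/mol. Set against B3LYP-D3(BJ)/def2-SVP, B3LYP-D3(BJ)/6-31G(d)//B3LYP-D3(BJ)/def2-SVP lowers the barrier, counted from the reactant at its lowest located minimum, by 1.7 kcal/mol, both in electronic energy in the gas phase.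

The next basis set brings a barrier of 10.7 kcal/mol in electronic energy above the reactant at its lowest located minimum at B3LYP-D3(BJ)/def2-TZVP//B3LYP-D3(BJ)/def2-SVP in the gas phase. The two sides of the arrow now stand at a reaction energy in electronic energy between the separate, relaxed molecules of the two sides at B3LYP-D3(BJ)/def2-TZVP//B3LYP-D3(BJ)/def2-SVP in the gas phase that comes to -0.7 kcal/mol. Set against B3LYP-D3(BJ)/def2-SVP, B3LYP-D3(BJ)/def2-TZVP//B3LYP-D3(BJ)/def2-SVP lowers the barrier, counted from the reactant at its lowest located minimum, by 5.7 kcal/mol, both in electronic energy in the gas phase.

A second functional comes next, to begin with on the basis set of the geometries. Here the step costs a barrier of 21.1 kcal/mol in electronic energy above the reactant at its lowest located minimum at PBE0-D3(BJ)/def2-SVP//B3LYP-D3(BJ)/def2-SVP in the gas phase. Alongside it we have a reaction energy in electronic energy between the separate, relaxed molecules of the two sides at PBE0-D3(BJ)/def2-SVP//B3LYP-D3(BJ)/def2-SVP in the gas phase that comes to 17.3 kcal/mol. Set against B3LYP-D3(BJ)/def2-SVP, PBE0-D3(BJ)/def2-SVP//B3LYP-D3(BJ)/def2-SVP raises the barrier, counted from the reactant at its lowest located minimum, by 4.7 kcal/mol, both in electronic energy in the gas phase.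

That second functional remains for the final single point, on the other basis set. This one yields a barrier of 15.8 kcal/mol in electronic energy above the reactant at its lowest located minimum at PBE0-D3(BJ)/def2-TZVP//B3LYP-D3(BJ)/def2-SVP in the gas phase. With it goes a reaction energy in electronic energy between the separate, relaxed molecules of the two sides at PBE0-D3(BJ)/def2-TZVP//B3LYP-D3(BJ)/def2-SVP in the gas phase that comes to 7.6 kcal/mol. Set against B3LYP-D3(BJ)/def2-SVP, PBE0-D3(BJ)/def2-TZVP//B3LYP-D3(BJ)/def2-SVP moves the barrier, counted from the reactant at its lowest located minimum, by 0.6 kcal/mol, which counts as about the same, both in electronic energy in the gas phase. Outside that comparison, ωB97M-V/def2-TZVP gives this step a reaction energy of +5.5 kcal/mol on the same geometries. Whether the step is uphill or downhill therefore depends on the level.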